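In `C[C:2](C)([C:7]#N)/[C:8](O)=[N:9]/N>>C[C:2](C)=[C:8](O)[N:9](N)[C:7]#N`, N9-C7 has to form and C2-C7 has to break. The steps of its class are taken from two public data sets and computed anew: those in which the same pattern of bonds between the same elements forms, breaks and changes in order. The reactant is an open chain, with no ring anywhere in its structure. C2 is a quaternary carbon: it bears two methyl groups, the cyano group through C7, and C8. C8 carries a hydroxyl group and is joined to N9 by a double bond. N9 carries an amino group, whose nitrogen lies outside the set of reacting atoms. C2 and N9 are both bonded to C8 and have no bond to each other, so the cyano group has to pass between two neighbours of C8. The triple bond of that group is drawn unchanged on both sides of the reaction, and C7 remains its carbon throughout. Neither structure carries a formal charge, and the two are isomers. No hydrogen changes its place in the drawn structures: the hydroxyl group stays on C8, the amino group on N9 and the two methyl groups on C2. At the saddle point the reacting atoms C2, C7, N9 and C8 form a ring of four atoms. In the product, C2-C8 rises to a double bond and C8-N9 drops to a single bond. C2 now bears its two methyl groups and the double bond to C8, while N9 has three single bonds, to C8, to the amino nitrogen and to the cyano carbon C7. Both barriers are electronic energies in the gas phase, counted from the minimum at the reactant end of the path, on geometries from B3LYP-D3(BJ)/def2-SVP. This step's barrier is 62.1 kcal/mol at B3LYP/def2-SVP and 62.5 kcal/mol at B3LYP-D3(BJ)/def2-SVP: it moves by +0.4 kcal/mol. For that change the class's median is -0.1 kcal/mol over 282 steps computed alike; eight of ten lie between -0.8 kcal/mol and +0.5 kcal/mol; this step lies inside that span. The class's median move, -0.1 kcal/mol, is small: what counts on a next step of this class computed alike is the allowance: the barrier at B3LYP/def2-SVP with the median added came within 0.7 kcal/mol of the barrier at B3LYP-D3(BJ)/def2-SVP in eight of ten or more of these steps. For this step the sum is 62.0 kcal/mol and the barrier at B3LYP-D3(BJ)/def2-SVP 62.5 kcal/mol: 0.5 kcal/mol apart, within the allowance; taken as it is, the barrier at B3LYP/def2-SVP misses that at B3LYP-D3(BJ)/def2-SVP by 0.4 kcal/mol; this step is itself among the 282 steps counted.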